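Which bonds have to be made and broken to get across `C[C:3]([CH3:7])=[CH:9][N-:10][N+:2]#[C:1]c1ccc(C#N)cc1>>C[C:3](=[CH2:7])/[CH:9]=[N:10]\[N:2]=[CH:1]\c1ccc(C#N)cc1`, and what does each molecule look like on its two sides?

H7-C1 is the bond to be made, and H7-C7 is the bond to be broken: the hydrogen H7 leaves C7 and ends up on C1. The step drawn here, read from left to right, is a [1,6] shift of hydrogen from a methyl group, cis to the dipole on the far carbon of the vinyl group, to the nitrile carbon of an N-vinyl nitrile imine, giving an azine. This shift is one of two rival steps of this nitrile imine, and this calculation does not show it to beat the other, ring closure to a 4H-pyrazole.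

On the left stands the nitrile imine. N2-C1 is drawn as a triple bond, N2 carries a formal positive charge and N10 carries a formal negative charge. C1 holds no hydrogen and bears a benzene ring with a cyano group para to it. N10 is singly bonded to C9, a carbon with one hydrogen, and C3-C9 is drawn as a double bond. C3 carries two methyl groups, and C7 is the carbon of one of them.

On the right stands the azine, an isomer of the reactant, drawn neutral and with no formal charges. N2-C1 is drawn as a double bond, and C1 is now a carbon with one hydrogen beside its ring. The two nitrogens are joined by a single bond. C9-N10 rises to a double bond and C3-C9 drops to a single bond. C7-C3 rises to a double bond, which makes C7, with two hydrogens left, a methylene end.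

The two levels differ in how the energy is computed, not in the structures: the geometries are those of B3LYP-D3(BJ)/def2-SVP; each reaction energy is taken between the reactant and the product, each at its lowest located minimum; the energies are electronic, in the gas phase. The reaction energy of this step is -19.7 kcal/mol at B3LYP-D3(BJ)/def2-SVP, -20.8 kcal/mol at B3LYP-D3(BJ)/def2-TZVP; the shift is -1.1 kcal/mol. In this class, with 99 steps counted, the shift has a median of -1.4 kcal/mol, eight of ten from -1.9 kcal/mol to -0.7 kcal/mol; this step is among those counted and lies inside that span. For a further step of this class, the reaction energy at B3LYP-D3(BJ)/def2-TZVP is estimated as the one at B3LYP-D3(BJ)/def2-SVP less 1.4 kcal/mol, usually to within 0.7 kcal/mol, as far as that span reaches from the median; the margin is on the shift between the two levels alone, not on how accurate either level is. Worked on this step, -19.7 kcal/mol less 1.4 kcal/mol makes -21.1 kcal/mol, against -20.8 kcal/mol at B3LYP-D3(BJ)/def2-TZVP; the difference, 0.3 kcal/mol, is inside the margin; the rule aside, 1.1 kcal/mol separates the value at B3LYP-D3(BJ)/def2-SVP from the value at B3LYP-D3(BJ)/def2-TZVP.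

How often such an estimate holds was counted on some computed cases of the class; for further cases it may hold less often.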